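`CC[N:2]=[N+:9]=[N-:8].CC(=O)OCC[C:7]#[CH:4]>>CC[n:2]1[n:9][n:8][cH:4][c:7]1CCOC(C)=O`

`CC[N:2]=[N+:9]=[N-:8].CCCC[C:7]#[CH:4]>>CCCC[c:7]1[n:2](CC)[n:9][n:8][cH:4]1`

The two reactions drawn here belong to one class: read from left to right, each is a 1,3-dipolar cycloaddition of an azide to an alkyne.

The azide is the same molecule in both the acetoxymethyl member and the propyl member: ethyl azide, with the ethyl group on N2 and the linear chain N2, N9, N8 carrying a formal positive charge on N9 and a formal negative charge on N8. The partner in each is a terminal alkyne, with a hydrogen on C4 and a carbon chain on C7. Two bonds form in each reaction, N2-C7 and N8-C4, and they join the ends of the azide to the two alkyne carbons. No bond is drawn as breaking; C7-C4, a triple bond in the alkyne, stays as a bond of the new ring. In both members C7 bears one methylene carbon, and this methylene carries the one group that is changed: in the acetoxymethyl member, acetoxymethyl, a methylene bonded to the oxygen of an acetate ester; in the propyl member, propyl, an unbranched chain of three carbons. The changed group sits further off from the reacting atoms, separated from C7 by that methylene. Each product is a triazole, a ring of the five atoms N2, N9, N8, C4 and C7, with the ethyl group on N2 and a hydrogen on C4. C7, next to N2 in the ring, carries the methylene with the changed group.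

A barrier means, for both members, the height above the separated molecules; no lower barrier is named where the two lie within 1.0 kcal/mol; the level and the medium stay the same throughout: B3LYP-D3(BJ)/def2-SVP, in the gas phase; no structure is optimised anew for the other kind of energy: geometries and harmonic frequencies are those of B3LYP-D3(BJ)/def2-SVP; a zero-point-corrected energy holds the electronic energy and the zero-point energy of the harmonic vibrations. The barriers in electronic energy are 12.0 kcal/mol for the acetoxymethyl member and 14.3 kcal/mol for the propyl member: the acetoxymethyl member has the lower one, by 2.3 kcal/mol. For the acetoxymethyl member the barrier in the zero-point-corrected energy is 12.8 kcal/mol, for the propyl member it is 14.8 kcal/mol; the gap is 2.0 kcal/mol, and the lower barrier is the acetoxymethyl member's. With the change of the kind of energy the acetoxymethyl member's barrier moves by +0.8 kcal/mol and the propyl member's by +0.5 kcal/mol; taken as the propyl member's barrier less the acetoxymethyl member's, the gap is +2.3 kcal/mol in electronic energy and +2.0 kcal/mol in the zero-point-corrected energy, a move of 0.3 kcal/mol. For the 420 pairs counted in this class, which 327 reactions make up, the median size of a barrier's move is 0.7 kcal/mol, that of a gap's move 0.1 kcal/mol; 0.2 kcal/mol or less holds for eight of ten gaps; the order that is called in electronic energy, in 226 pairs, stands in the zero-point-corrected energy in 208, is turned round in none and is too close to call in 18; the count holds this pair too. Turning to a further pair of the class, what the gap is in electronic energy serves as the estimate in the zero-point-corrected energy, and 0.2 kcal/mol is what eight of ten keep within; against a gap's 0.1 kcal/mol, a barrier's own median move is 0.7 kcal/mol: twice as much or more; the 0.2 kcal/mol comes from the spread of the gaps' moves and holds nothing of the error of the harmonic treatment. Here the gap moves by 0.3 kcal/mol and so lies beyond the 0.2 kcal/mol that eight of ten keep; the pair's order holds: the acetoxymethyl member has the lower barrier in electronic energy and in the zero-point-corrected energy.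

How often such an estimate holds was counted on some computed cases of the class; for further cases it may hold less often.

Outside that comparison, on the same geometries, the more reliable ωB97M-V/def2-TZVP gives electronic barriers of 19.1 kcal/mol for the acetoxymethyl member and 19.8 kcal/mol for the propyl member. By those values the two barriers are too close to rank. With zero-point energy, by the same corrections as above, they become 19.9 kcal/mol for the acetoxymethyl member and 20.3 kcal/mol for the propyl member, so there the two barriers are too close to rank.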